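`COC(=O)c1ccc([S@:3]([CH2:1][CH:8]=[CH2:4])=[O:7])cc1>>COC(=O)c1ccc([S:3][O:7][CH2:4][CH:8]=[CH2:1])cc1`

`C1CC([S@:3]([CH2:1][CH:8]=[CH2:4])=[O:7])C1>>C1CC([S:3][O:7][CH2:4][CH:8]=[CH2:1])C1`

The two reactions drawn here belong to one class: read from left to right, each is a [2,3]-sigmatropic rearrangement of an allylic sulfoxide or selenoxide (the Mislow-Evans type).

Both reactions share the same reacting unit: the sulfinyl sulfur S3 carries the oxygen O7 and an allyl chain, attached through its methylene carbon C1, with C8 next along the chain and a double bond from C8 to the terminal carbon C4. In the rearrangement, the C4-O7 bond forms and the C1-S3 bond breaks. C4-C8 drops to a single bond, C8-C1 rises to a double bond, and S3-O7 drops to a single bond. The reacting atoms S3, O7, C4, C8 and C1 form a ring of five atoms at the transition state. The one group that is changed is the remaining substituent on S3. S3 loses a bond in the step, and the substituent stands directly on that atom, through a bond that is drawn intact on both sides. In the 4-(methoxycarbonyl)phenyl member, this substituent is a benzene ring joined to S3 through a ring carbon, with a methyl ester on the ring carbon opposite. In the cyclobutyl member, it is a saturated four-membered carbon ring joined to S3 through one ring carbon. Each product is an allyl sulfenate ester: O7 bridges S3 and C4, S3 holds two single bonds, and C1 is now the terminal methylene carbon of the allyl chain.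

The zero of both barriers is the reactant at its lowest located minimum; a gap is called only where it is larger than 1.0 kcal/mol; the barriers are told in electronic energy, in the gas phase; the geometries come from B3LYP-D3(BJ)/def2-SVP for both levels.

The 4-(methoxycarbonyl)phenyl member comes to a barrier of 11.4 kcal/mol at B3LYP/def2-SVP, the cyclobutyl member to one of 15.7 kcal/mol, a gap of 4.3 kcal/mol with the 4-(methoxycarbonyl)phenyl member as the lower.

The barriers at B3LYP-D3(BJ)/def2-SVP are 10.9 kcal/mol for the 4-(methoxycarbonyl)phenyl member and 14.6 kcal/mol for the cyclobutyl member, a gap of 3.7 kcal/mol with the 4-(methoxycarbonyl)phenyl member as the lower.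

Going from B3LYP/def2-SVP to B3LYP-D3(BJ)/def2-SVP, the barrier of the 4-(methoxycarbonyl)phenyl member moves by -0.5 kcal/mol, that of the cyclobutyl member by -1.1 kcal/mol; taken as the cyclobutyl member's barrier less the 4-(methoxycarbonyl)phenyl member's, the gap is +4.3 kcal/mol at B3LYP/def2-SVP and +3.7 kcal/mol at B3LYP-D3(BJ)/def2-SVP, a move of 0.6 kcal/mol.

With 156 pairs of 125 reactions of this class counted, a barrier's move has a median size of 0.9 kcal/mol, a gap's move one of 0.5 kcal/mol, and eight of ten gaps move by no more than 1.6 kcal/mol; counted over the 88 pairs whose gap is called at B3LYP/def2-SVP: the same order at B3LYP-D3(BJ)/def2-SVP in 72, the other order in none, too close to call in 16; this pair is among those counted.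

As for a further pair of this class, carry the gap over from B3LYP/def2-SVP to B3LYP-D3(BJ)/def2-SVP unchanged and allow 1.6 kcal/mol, which covers eight cases of ten; the barriers themselves move somewhat further: 0.9 kcal/mol in the median against 0.5 kcal/mol, less than twice as far; how true either level is lies outside these numbers.

For this pair the gap's move is 0.6 kcal/mol: within the 1.6 kcal/mol of eight in ten; and the order stands: the lower barrier is the 4-(methoxycarbonyl)phenyl member's at B3LYP/def2-SVP and at B3LYP-D3(BJ)/def2-SVP.

How often such an estimate holds was counted on some computed cases of the class; for further cases it may hold less often.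

With the geometries unchanged, a better level, ωB97M-V/def2-TZVP, gives barriers of 23.9 kcal/mol for the 4-(methoxycarbonyl)phenyl member and 27.8 kcal/mol for the cyclobutyl member.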